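You ask what happens in this step, `[C@@H]1(CCC[C@@H](NC(=O)C)C1)C(N(c1ncc(c([c:1]1)-c1n2CCCc2nc1)Cl)C[CH:2]=[CH2:7])=O>>c1nc2CCCn2c1-c1c(Cl)cnc2[c:1]1[CH2:7][CH:2]CN2C([C@@H]1C[C@@H](CCC1)NC(=O)C)=O`, and how high its barrier is.

Look at what is drawn around the reacting atoms. C1 is the radical carbon of the pyridine ring. One of its ring neighbours carries the amide nitrogen, and the other carries the fused bicyclic substituent. The amide nitrogen also bears the allyl group, whose double bond joins C2 to the terminal methylene carbon C7. So the radical carbon and the alkene belong to one molecule. One new bond forms, C7-C1, and C7-C2 becomes single. In the product the radical sits on C2.

The drawing shows a closure of a six-membered ring by an aryl radical on an allyl group.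

The forecaster reasoned that a very reactive aryl radical should need only a long forming bond at the transition state. It expected the short tether to make it hard for C1 to reach C7, and that should add to the barrier. The forecaster judged that the ring constraint should pull the atoms slightly closer than in an intermolecular addition.

Now the geometry. The alkene of the reactant shows C7-C2 at 1.32 Å at the path's reactant end. Next comes C7-C2 measuring 1.34 Å in the transition state, with C7-C1 of length 2.35 Å in the transition structure. For the forming bond, the forecast of 2.30 Å for C7-C1 turned out 0.05 Å too short. The product shows C7-C1 measuring 1.51 Å at the path's product end and C7-C2 measuring 1.49 Å at the path's end.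

How high is the climb? For the energies, the scale is gas-phase electronic energy, from the path's first minimum. The energies and coordinates come from OrbMol v2 (a neural network potential). This step has a 7.7 kcal/mol barrier. The blind forecast of 8.0 kcal/mol for the barrier proved 0.3 kcal/mol too high. On the product side, the calculation arrives at a reaction energy of -35.6 kcal/mol between the minima at either end. A single starting conformer lies behind the barrier. The potential was built to copy ωB97M-V in def2-TZVPD.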